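What difference does it make to the rearrangement of this ether whether its reacting atoms pass through a chair or through a boat?

Start with the drawing, `C[C:2](=[CH2:3])[O:7][CH2:1]/[CH:5]=[CH:6]/c1cccnc1`, and walk along the chain. C3 is a bare methylene end, doubly bonded to C2. C2 carries a methyl group and the oxygen O7. From O7 the chain goes on to the methylene carbon C1 and then to C5, which is doubly bonded to C6. C6 is the far end of the chain, and it bears a pyridine ring and one hydrogen. The two ends of the chain are therefore different: C3 has two hydrogens, while C6 has the ring.

Now look at what has to happen to reach the ketone `C=C[C@@H](CC(C)=O)c1cccnc1`. The whole change is written `C[C:2](=[CH2:3])[O:7][CH2:1]/[CH:5]=[CH:6]/c1cccnc1>>C[C:2]([CH2:3][C@@H:6](c1cccnc1)[CH:5]=[CH2:1])=[O:7]`. C3-C6 forms and O7-C1 breaks. C2-O7 rises to a double bond, and so does C1-C5. C3-C2 drops to a single bond, and so does C5-C6.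

Here is the fork. Both paths start from this one ether and change exactly these bonds. In each, the transition state is a ring of six atoms: C3, C2, O7, C1, C5 and C6. What separates the paths is the name of that shape, boat on one and chair on the other.

What would one expect from the structures alone? Before any number was known, the forecaster reasoned that a chair would keep the partly formed and partly broken bonds staggered. The forecaster argued that a boat would eclipse the C2 and C5 positions. The forecaster judged that nothing in this open-chain ether would force a boat. The forecaster thought that the pyridine ring would stabilise either shape and would not discriminate strongly between them. The forecaster expected that the chair would have the lower barrier, and that the gap between the two barriers would be moderate.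

Unless something else is named, an energy here is an electronic energy at ωB97M-V/def2-TZVP on geometries from B3LYP-D3(BJ)/def2-SVP in the gas phase, and a barrier is counted from the reactant at its lowest located minimum. The blind forecast that the chair path would have the lower barrier holds: the barrier in electronic energy above the reactant at its lowest located minimum at ωB97M-V/def2-TZVP//B3LYP-D3(BJ)/def2-SVP in the gas phase on the chair path, 32.7 kcal/mol, is lower than that on the boat path, 36.1 kcal/mol. As for the size of the separation, the blind forecast of 4.0 kcal/mol for the gap by which the chair path would lie below the other, both barriers taken in electronic energy above the reactant at its lowest located minimum at ωB97M-V/def2-TZVP//B3LYP-D3(BJ)/def2-SVP in the gas phase, came out 0.6 kcal/mol too large, which counts as a hit.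

Stated as the result of the calculation, the chair path is favoured over the boat path, of the paths computed. In numbers, the barrier in electronic energy above the reactant at its lowest located minimum at ωB97M-V/def2-TZVP//B3LYP-D3(BJ)/def2-SVP in the gas phase of the boat path lies 3.4 kcal/mol above that of the chair path. Beside these stands a second pair of barriers from the geometry optimisations, where the barrier in electronic energy above the reactant at its lowest located minimum at B3LYP-D3(BJ)/def2-SVP in the gas phase on the boat path, 30.0 kcal/mol, is higher than that on the chair path, 27.6 kcal/mol. Both paths lead to the same ketone, and the reaction energy in electronic energy between the separate, relaxed molecules of the two sides at ωB97M-V/def2-TZVP//B3LYP-D3(BJ)/def2-SVP in the gas phase on the chair path, -16.5 kcal/mol, and that on the boat path, -16.5 kcal/mol, are about the same.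

Next come the transition states themselves. What has happened to the bonds by the time each one is reached? By bond order is meant the Wiberg bond order in the IAO basis, by charge the IAO charge, at B3LYP-D3(BJ)/def2-SVP. Asked where each transition state lies along its path, the calculation answers that the transition state is central in both paths. The two paths are about the same in the mean share of their change in bond order that the two forming and breaking bonds have made, the charge on C3, the charge on O7, the charge on C1 and the charge on C6, all at the transition state.

Where the two part is the synchronicity, a single figure for each transition state: the synchronicity at the boat transition state, 0.62, is smaller than that at the chair transition state, 0.69. Now take the bond that forms and the bond that breaks, path by path. Looking at the boat, at the boat transition state, C3-C6 is less advanced than O7-C1. Turning to the chair path, O7-C1 is further along than C3-C6 at the chair transition state.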